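`C[c:2]1[n:9][cH:7][cH:8][n:10][n:1]1.C[CH:6]=[CH2:11]`

Let us start with what sits where on the board. The ring has six atoms, three of them nitrogen. A methyl group sits on C2, between N1 and N9, and C8 carries a hydrogen, between N10 and C7. The alkene carries a methyl group on C6, and its other end, C11, is a methylene. We write the step with these labels: `C[c:2]1[n:9][cH:7][cH:8][n:10][n:1]1.C[CH:6]=[CH2:11]>>C[C@@:2]12[N:9]=[CH:7][C@@H:8]([N:10]=[N:1]1)[C@H:6](C)[CH2:11]2`.

The step drawn here, read from left to right, is a Diels-Alder reaction of an azine with an alkene.

C2-C11 and C8-C6 are the two new bonds. As drawn, C11-C6 drops to a single bond, while N1-N10 and N9-C7 each rise to a double bond.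

Now we can think about the climb from the structures alone. The forecaster reasoned that the ring nitrogens would lower the empty orbital of the ring and that the alkene would supply electron density. The orbital match should be modest with so mild a partner. The forecaster expected the methyl group on C2 to blunt the pull of the ring. The methyl group on C6 should add a cost at the forming C8-C6 bond. A further cost should come from C2 becoming a quaternary carbon.

The forecaster also reasoned that two pi bonds would become two sigma bonds and that this exchange would be favourable. It expected the bicyclic product to give some of that back by losing the stabilization of the ring and by carrying an azo unit and an imine. The forecaster concluded that the exchange would still dominate, so the step should go downhill.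

Before we write any number, we fix the convention: unless something else is named, an energy here is an electronic energy at ωB97M-V/def2-TZVP on geometries from B3LYP-D3(BJ)/def2-SVP in the gas phase, and a barrier is counted from the separated molecules. For our saddle point, the calculation gives a barrier in electronic energy above the separated molecules at ωB97M-V/def2-TZVP//B3LYP-D3(BJ)/def2-SVP in the gas phase that comes to 19.8 kcal/mol.

The blind forecast of 28.0 kcal/mol for the barrier in electronic energy above the separated molecules at ωB97M-V/def2-TZVP//B3LYP-D3(BJ)/def2-SVP in the gas phase lies 8.2 kcal/mol over the calculated value.

Now let us move the zero to the pair that has already come together. From there we get a barrier in electronic energy above the complex of the two partners at ωB97M-V/def2-TZVP//B3LYP-D3(BJ)/def2-SVP in the gas phase that comes to 23.3 kcal/mol.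

The geometry's own level has a gap of its own between these two zeros. There, counted from the complex of the two partners the barrier in electronic energy at B3LYP-D3(BJ)/def2-SVP in the gas phase is 4.8 kcal/mol higher than counted from the separated molecules. Keep basis-set superposition in mind: with a double-zeta basis, partners that sit close use each other's basis functions, so the complex and the saddle point both come out a few kcal/mol too low relative to the separated molecules.

Next we keep every geometry where it stands and change only the method of the energy. With the saddle point and the minima on both sides kept as optimised at B3LYP-D3(BJ)/def2-SVP, the barrier in electronic energy above the separated molecules in the gas phase comes to 16.6 kcal/mol at B3LYP-D3(BJ)/def2-SVP, 25.3 kcal/mol at B3LYP/6-31G(d), 20.1 kcal/mol at B3LYP-D3(BJ)/def2-TZVP, 22.2 kcal/mol at ωB97X-D/def2-TZVP and 19.8 kcal/mol at ωB97M-V/def2-TZVP.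

We can also take the shifts one at a time. To begin with, set against B3LYP-D3(BJ)/def2-SVP, B3LYP/6-31G(d)//B3LYP-D3(BJ)/def2-SVP raises the barrier, counted from the separated molecules, by 8.7 kcal/mol, both in electronic energy in the gas phase. In the same way, set against B3LYP-D3(BJ)/def2-SVP, B3LYP-D3(BJ)/def2-TZVP//B3LYP-D3(BJ)/def2-SVP raises the barrier, counted from the separated molecules, by 3.5 kcal/mol, both in electronic energy in the gas phase. Likewise, set against B3LYP-D3(BJ)/def2-SVP, ωB97X-D/def2-TZVP//B3LYP-D3(BJ)/def2-SVP raises the barrier, counted from the separated molecules, by 5.6 kcal/mol, both in electronic energy in the gas phase.

Where does the step lead? The path ends with a -15.4 kcal/mol reaction energy in electronic energy between the minima at the two ends of the path at ωB97M-V/def2-TZVP//B3LYP-D3(BJ)/def2-SVP in the gas phase. The geometry's own level gives a -10.0 kcal/mol reaction energy in electronic energy between the minima at the two ends of the path at B3LYP-D3(BJ)/def2-SVP in the gas phase. The calculation also has a -18.9 kcal/mol reaction energy in electronic energy between the separate, relaxed molecules of the two sides at ωB97M-V/def2-TZVP//B3LYP-D3(BJ)/def2-SVP in the gas phase.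

The blind forecast of -14.0 kcal/mol for the reaction energy in electronic energy between the separate, relaxed molecules of the two sides at ωB97M-V/def2-TZVP//B3LYP-D3(BJ)/def2-SVP in the gas phase lies 4.9 kcal/mol over the calculated value.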